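`CCOC(=O)/[C:9]([CH3:3])=[CH:7]/[CH:2]=[O:6]`

A: Start with the drawing. C9 carries the ester group and the methyl carbon C3. C9 is double-bonded to C7, and C7 is joined to C2, the aldehyde carbon, which holds O6.

B: And what does the step do to that chain?

A: The step as drawn is `CCOC(=O)/[C:9]([CH3:3])=[CH:7]/[CH:2]=[O:6]>>CCOC(=O)[C:9](=[CH2:3])/[CH:7]=[CH:2]\[OH:6]`. H3 sits on C3 on the left and on O6 on the right: H3-C3 breaks and H3-O6 forms. In the drawn structures, C3-C9 rises to a double bond, C9-C7 drops to a single bond, C7-C2 rises to a double bond and C2-O6 drops to a single bond.

A: The step drawn here, read from left to right, is a [1,5] sigmatropic shift of hydrogen from a methyl group, cis to the carbonyl group, to the oxygen of an enone or enal, giving a dienol.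

B: What would one expect from the structures alone?

A: The forecaster reasoned that H3 would cross in a single motion with the two bond changes coupled. The two bonds should then change together, in one smooth stage. The forecaster argued that a strong carbon-hydrogen bond had to break and that the forming oxygen-hydrogen bond would repay it only in part. The barrier should reflect that cost.

B: What part would the ester group on C9 play?

A: The forecaster thought the ester group would lower the barrier a little by pulling electron density through the chain. The forecaster expected the dienol to lie above the aldehyde, so the transition state should be late.

B: On what footing do the numbers stand?

A: Unless something else is named, barriers are counted from the minimum at the reactant end of the path and given in electronic energy, in the gas phase, at B3LYP-D3(BJ)/def2-SVP. By bond order is meant the Wiberg bond order in the IAO basis.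

B: Where does H3 stand between C3 and O6 near the start of the stretch?

A: 1% of the way along the stretch of the path in which the bonds change, the electronic energy at B3LYP-D3(BJ)/def2-SVP in the gas phase lies 9.6 kcal/mol above the minimum at the reactant end of the path; H3-O6 measures 1.88 Å (bond order 0.04), H3-C3 measures 1.10 Å (0.89).

B: Where does the transition state lie?

A: The transition state lies at 44% of the stretch of the path in which the bonds change.

B: How do H3-C3 and H3-O6 stand at that point?

A: 44% of the way along the stretch of the path in which the bonds change, the electronic energy at B3LYP-D3(BJ)/def2-SVP in the gas phase lies 28.5 kcal/mol above the minimum at the reactant end of the path; H3-O6 measures 1.25 Å (bond order 0.42), H3-C3 measures 1.39 Å (0.43). On its position, the blind forecast that the transition state would be late does not hold: the two forming and breaking bonds have made 53% of their change in bond order at the transition state, on average: by that measure (under 40% early, over 60% late) it is central; where it lies on the way, in per cent of the stretch, is another measure.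

B: Do H3-C3 and H3-O6 change together or one after the other?

A: At the transition state, H3-C3 and H3-O6 are about equally far along. The blind forecast that the two bonds would change together along the path is left without a verdict here.

B: And the shape of the path?

A: The forecast that the path would run in one stage holds: along the path the bonds change in one stage.

B: How high is the climb to the saddle point?

A: The climb comes out as a 30.9 kcal/mol barrier above the minimum at the reactant end of the path, in electronic energy at ωB97M-V/def2-TZVP//B3LYP-D3(BJ)/def2-SVP in the gas phase. Next to it stands a 28.5 kcal/mol barrier above the minimum at the reactant end of the path, in electronic energy at B3LYP-D3(BJ)/def2-SVP in the gas phase. The blind forecast of 35.0 kcal/mol for the barrier in electronic energy above the minimum at the reactant end of the path at B3LYP-D3(BJ)/def2-SVP in the gas phase lies 6.5 kcal/mol over the calculated value.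

B: And past the saddle point?

A: The path goes on beyond the point at 44% of the stretch of the path in which the bonds change: the energy there is still 18.8 kcal/mol above the minimum at the product end of the path. The calculation gives a reaction energy of 9.7 kcal/mol between the minima at the two ends of the path, in electronic energy at B3LYP-D3(BJ)/def2-SVP in the gas phase.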